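`C=C/[CH:2]=[CH:5]\[CH:7]=[CH:4]/[CH2:8]C1CCC1>>C=C[CH2:2]/[CH:5]=[CH:7]\[CH:4]=[CH:8]\C1CCC1`

`C=C/[CH:2]=[CH:5]\[CH:7]=[CH:4]/[CH2:8]N(C)C(C)=O>>C=C[CH2:2]/[CH:5]=[CH:7]\[CH:4]=[CH:8]\N(C)C(C)=O`

As drawn, from left to right, either reaction is a [1,5]-sigmatropic hydrogen shift.

Both members share one chain of seven carbons with three conjugated double bonds, running from a vinyl end through C2, C5, C7 and C4 to C8, a saturated carbon that carries H8. The double bonds between C2 and C5 and between C7 and C4 are drawn cis in both reactants. In both reactions the H8-C8 bond breaks and the H8-C2 bond forms, and the carbon skeleton stays intact. C8-C4 rises to a double bond, C7-C5 rises to a double bond, C4-C7 drops to a single bond and C5-C2 drops to a single bond. One group differs, and it sits on C8, an atom that gives up its bond to H8 in the step. The cyclobutyl member has a four-membered carbon ring there, joined through one ring carbon. The acetyl(methyl)amino member has a nitrogen there, which also bears a methyl group and an acetyl group. Each product has a saturated C2 carrying the former H8 and the vinyl group, plus a conjugated pair of double bonds, between C5 and C7 and between C4 and C8, the second drawn trans, with the varied group on C8.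

Both members' barriers are counted from the reactant at its lowest located minimum; all barriers here are electronic energies in the gas phase; which barrier is the lower is said only for gaps over 1.0 kcal/mol; no structure is optimised anew for either level: the geometries are those of B3LYP-D3(BJ)/def2-SVP.

The barriers at B3LYP-D3(BJ)/def2-SVP are 39.7 kcal/mol for the cyclobutyl member and 35.3 kcal/mol for the acetyl(methyl)amino member; between the two lies a gap of 4.4 kcal/mol, the acetyl(methyl)amino member being the lower.

The cyclobutyl member comes to a barrier of 41.0 kcal/mol at B3LYP-D3(BJ)/def2-TZVP, the acetyl(methyl)amino member to one of 36.5 kcal/mol: the acetyl(methyl)amino member has the lower barrier, by 4.5 kcal/mol.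

Between B3LYP-D3(BJ)/def2-SVP and B3LYP-D3(BJ)/def2-TZVP the two barriers move by +1.3 kcal/mol (the cyclobutyl member) and +1.2 kcal/mol (the acetyl(methyl)amino member); the acetyl(methyl)amino member's barrier less the cyclobutyl member's makes a gap of -4.4 kcal/mol before the change and of -4.5 kcal/mol after, a move of 0.1 kcal/mol.

Taking the counted pairs of the class together, 243 pairs of 139 reactions, barriers move by 1.5 kcal/mol in the median, gaps by 0.2 kcal/mol, each taken without its sign; in eight of ten pairs the gap moves by 0.4 kcal/mol at most; where the gap is called at B3LYP-D3(BJ)/def2-SVP, in 113 pairs, the order holds at B3LYP-D3(BJ)/def2-TZVP in 102, turns in none and is too close to call in 11; this pair is one of those counted.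

As for a further pair of this class, the estimate of the gap at B3LYP-D3(BJ)/def2-TZVP is the gap at B3LYP-D3(BJ)/def2-SVP, to within 0.4 kcal/mol in eight cases of ten; a barrier by itself moves by 1.5 kcal/mol in the median, at least twice as far as a gap (0.2 kcal/mol); how true either level is lies outside these numbers.

With 0.1 kcal/mol, the move of this pair's gap lies within the allowance of 0.4 kcal/mol; the pair's order holds: the acetyl(methyl)amino member has the lower barrier at B3LYP-D3(BJ)/def2-SVP and at B3LYP-D3(BJ)/def2-TZVP.

How often such an estimate holds was counted on some computed cases of the class; for further cases it may hold less often.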